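`COc1ccccc1[C:3](=[CH2:9])[CH2:6][S@+:5](C)[CH2-:4]>>COc1ccccc1[C:3]([CH2:9][CH2:4][S:5]C)=[CH2:6]`

`CC(C)C[C:3](=[CH2:9])[CH2:6][S@@+:5](C)[CH2-:4]>>CC(C)C[C:3]([CH2:9][CH2:4][S:5]C)=[CH2:6]`

One class holds both reactions shown: taken from left to right as drawn, either one is a [2,3]-sigmatropic rearrangement of an allylic sulfonium or ammonium ylide.

A single group separates the two structures: the 2-methoxyphenyl member carries a 2-methoxyphenyl group on C3, and the isobutyl member carries an isobutyl group on that same atom. The left-hand side of each reaction is an allylic sulfonium ylide. Its positively charged S5 is bonded to the negatively charged methylene carbon C4 and to the methylene carbon C6, and C6 is bonded to C3, which is doubly bonded to the terminal methylene carbon C9. The right-hand side of each reaction is an uncharged sulfide, in which a chain runs from C3 through C9 and C4 to S5, and C6 is a terminal methylene carbon on C3. In both reactions, C9-C4 forms and C6-S5 breaks. C3-C6 rises to a double bond, and C9-C3 drops to a single bond. On each side of each reaction the changed group is bonded directly to C3, an atom whose bonds change. In the 2-methoxyphenyl member, the attachment point is a ring carbon, and the methoxy group stands on the neighbouring ring carbon, further off. In the isobutyl member, the attachment point is the methylene carbon of the isobutyl group, and the branching carbon stands further off.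

Lower means more negative or less positive, and a lower member is named only where the two differ by more than 1.0 kcal/mol; only the level changes; the reaction energies stay electronic and in the gas phase; right-hand side less left-hand side, taken between the reactant and the product, each at its lowest located minimum: that is either member's reaction energy; the structures of reactants and products were optimised once, at B3LYP-D3(BJ)/def2-SVP, and both levels use them.

At B3LYP/def2-SVP the 2-methoxyphenyl member shows a reaction energy of -55.9 kcal/mol, the isobutyl member one of -57.2 kcal/mol; the two differ by 1.3 kcal/mol, with the isobutyl member the lower.

Taken at B3LYP-D3(BJ)/def2-SVP, the reaction energy is -54.9 kcal/mol in the 2-methoxyphenyl member's case and -55.5 kcal/mol in the isobutyl member's; the two differ by 0.6 kcal/mol: too close to call.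

The difference, the isobutyl member's reaction energy less the 2-methoxyphenyl member's, is itself a reaction energy: that of a formal exchange, the isobutyl member's reaction run forwards and the 2-methoxyphenyl member's run backwards.

Putting B3LYP-D3(BJ)/def2-SVP in place of B3LYP/def2-SVP shifts the 2-methoxyphenyl member's reaction energy by +1.0 kcal/mol and the isobutyl member's by +1.7 kcal/mol; that takes the difference from -1.3 kcal/mol to -0.6 kcal/mol: a change of 0.7 kcal/mol.

The count for this class covers 32 pairs built from 41 reactions: 0.7 kcal/mol is the median size of a difference's change, 1.1 kcal/mol that of a reaction energy's shift; in eight pairs out of ten the change is 1.2 kcal/mol or less; of 16 pairs with a lower member at B3LYP/def2-SVP, that member is still the lower at B3LYP-D3(BJ)/def2-SVP in 10, the other one in none, and the call is too close in 6; the pairs counted for the class include this pair.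

If a pair is a new one of this class, take the difference at B3LYP-D3(BJ)/def2-SVP to be its value at B3LYP/def2-SVP: within 1.2 kcal/mol of that value eight times out of ten; in 10 of the 16 ranked pairs the lower member stays the same; one reaction energy alone shifts by 1.1 kcal/mol in the median, more than the 0.7 kcal/mol of a difference but short of double; agreement between the two settings is counted; the accuracy of either level is a separate matter.

This pair's own difference changes by 0.7 kcal/mol between the two settings, within the rule's 1.2 kcal/mol; at B3LYP/def2-SVP the lower reaction energy belongs to the isobutyl member; at B3LYP-D3(BJ)/def2-SVP the call is too close.

How often such an estimate holds was counted on some computed cases of the class; for further cases it may hold less often.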